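`O=[N+]([O-])c1ccc([C:5]#[CH:6])cc1.C[B:8](Cl)[Cl:2]`

C5 and C6 are the two carbons of the triple bond. C5 carries the benzene ring, which has a nitro group at the position opposite, and C6 carries only a hydrogen. B8 has three substituents: a methyl group and two chlorines, one of which is Cl2.

The reaction as drawn is `O=[N+]([O-])c1ccc([C:5]#[CH:6])cc1.C[B:8](Cl)[Cl:2]>>C[B:8](Cl)/[CH:6]=[C:5](/c1ccc([N+](=O)[O-])cc1)[Cl:2]`. As drawn, from left to right, this step is a haloboration of an alkyne, boron and the halogen adding to one side over four centres. Two bonds form, C6-B8 and C5-Cl2, and one breaks, B8-Cl2. Cl2 ends up on C5, boron ends up on C6, and the link between C5 and C6, drawn triple at the start, is drawn double in the product.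

What is open is the height of the saddle point on the way there. How high is it, from which point is that height counted, and what happens to the number when the method changes?

First, the height. Unless something else is named, an energy here is an electronic energy at ωB97M-V/def2-TZVP on geometries from B3LYP-D3(BJ)/def2-SVP in the gas phase and a barrier is counted from the separated molecules. For this step the calculation finds a barrier that comes to 16.9 kcal/mol in electronic energy above the separated molecules at ωB97M-V/def2-TZVP//B3LYP-D3(BJ)/def2-SVP in the gas phase.

The partners also form a complex, and that minimum at the reactant end of the path is a second starting point. What does the count from there give? Taken from that minimum, the step has a barrier that comes to 21.3 kcal/mol in electronic energy above the complex of the two partners at ωB97M-V/def2-TZVP//B3LYP-D3(BJ)/def2-SVP in the gas phase.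

How far apart do the two zeros lie at the level of the geometries? Counted from the complex of the two partners the barrier in electronic energy at B3LYP-D3(BJ)/def2-SVP in the gas phase is 6.3 kcal/mol higher than counted from the separated molecules. One caution: in a basis of this size each partner borrows the other's basis functions once the two are close, which lowers the complex and the transition state by a few kcal/mol against the separated molecules (basis-set superposition).

Now the method. What becomes of the barrier when the structures stay as they are and only the single-point energy is replaced? Keeping the structures of the saddle point and of the minima on both sides as B3LYP-D3(BJ)/def2-SVP gave them, the barrier in electronic energy above the separated molecules in the gas phase is 12.7 kcal/mol at B3LYP-D3(BJ)/def2-SVP, 10.9 kcal/mol at B3LYP-D3(BJ)/6-31G(d), 15.4 kcal/mol at B3LYP-D3(BJ)/def2-TZVP, 16.9 kcal/mol at M06-2X/6-31G(d) and 16.9 kcal/mol at ωB97M-V/def2-TZVP.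

How large is each shift against the level of the geometries? Two of the changes keep the functional. In electronic energy in the gas phase, the change from B3LYP-D3(BJ)/def2-SVP to B3LYP-D3(BJ)/6-31G(d)//B3LYP-D3(BJ)/def2-SVP lowers the barrier, counted from the separated molecules, by 1.8 kcal/mol. In electronic energy in the gas phase, the change from B3LYP-D3(BJ)/def2-SVP to B3LYP-D3(BJ)/def2-TZVP//B3LYP-D3(BJ)/def2-SVP raises the barrier, counted from the separated molecules, by 2.7 kcal/mol. With functional and basis set both exchanged, in electronic energy in the gas phase, the change from B3LYP-D3(BJ)/def2-SVP to M06-2X/6-31G(d)//B3LYP-D3(BJ)/def2-SVP raises the barrier, counted from the separated molecules, by 4.2 kcal/mol.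

What happens once a continuum surrounds the molecules? For the first of two solvents, going from the gas phase to a conductor-like polarizable continuum model of toluene at B3LYP-D3(BJ)/def2-SVP, in electronic energy, lowers the barrier, counted from the separated molecules, by 2.0 kcal/mol, and going from the gas phase to the SMD (solvation model based on density) continuum model of toluene at B3LYP-D3(BJ)/def2-SVP, in electronic energy, lowers the barrier, counted from the separated molecules, by 1.9 kcal/mol. For the second, going from the gas phase to a conductor-like polarizable continuum model of acetonitrile at B3LYP-D3(BJ)/def2-SVP, in electronic energy, lowers the barrier, counted from the separated molecules, by 3.9 kcal/mol, and going from the gas phase to the SMD (solvation model based on density) continuum model of acetonitrile at B3LYP-D3(BJ)/def2-SVP, in electronic energy, lowers the barrier, counted from the separated molecules, by 4.2 kcal/mol.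

Where does the step lead? The step has a reaction energy that comes to -12.6 kcal/mol in electronic energy between the minima at the two ends of the path at B3LYP-D3(BJ)/def2-SVP in the gas phase. The step shows a reaction energy that comes to -11.0 kcal/mol in electronic energy between the minima at the two ends of the path at ωB97M-V/def2-TZVP//B3LYP-D3(BJ)/def2-SVP in the gas phase.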